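`CS[C:3](=[S:2])[O:4][c:7]1cccc(-c2ccoc2)c1`

A methylthio group sits on C3 and a substituted benzene ring supplies C7 in `CS[C:3](=[S:2])[O:4][c:7]1cccc(-c2ccoc2)c1>>CS[C:3]([S:2][c:7]1cccc(-c2ccoc2)c1)=[O:4]`.

As drawn, from left to right, this step is a 1,3 shift of an aryl group from oxygen to sulfur in O-aryl thiono compounds.

What is the molecule on the left? It is a dithiocarbonate ester. C3 carries three heteroatoms: S2 through a double bond, O4 through a single bond, and the sulfur of the methylthio group through a single bond. O4 is the link between C3 and the ring carbon C7, and the reacting atoms make up the open chain C7-O4-C3-S2.

What is the aryl group? It is a six-membered benzene ring with one substituent, a five-membered furan ring, attached through a furan carbon that is not bonded to the furan oxygen. Both ring neighbours of C7 carry hydrogen. One of these neighbours stands between C7 and the ring carbon that holds the furan, which places the furan meta to C7.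

What is the molecule on the right? It is an isomer of the reactant and also a dithiocarbonate ester, now with a carbonyl group. C3 carries O4 through a double bond and two sulfur atoms through single bonds, S2 and the methylthio sulfur. S2 is the link between C3 and C7, and the chain reads C7-S2-C3-O4.

Which bonds differ between the two sides? C7-S2 is the new bond, and C7-O4 breaks. O4-C3 rises to a double bond. C3-S2 drops to a single bond.

All energies are electronic energies in the gas phase; both levels are run on one set of geometries, from B3LYP-D3(BJ)/def2-SVP; reaction energies are differences between the reactant and the product, each at its lowest located minimum.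

From B3LYP-D3(BJ)/def2-SVP to B3LYP-D3(BJ)/def2-TZVP this step's reaction energy goes from -13.6 kcal/mol to -15.9 kcal/mol, a shift of -2.3 kcal/mol.

Among the 253 steps counted for this class, the median shift is -2.4 kcal/mol, with eight of ten between -2.9 kcal/mol and -2.2 kcal/mol; this step is among those counted and lies inside that span.

On a further step of the class, the estimate of the reaction energy at B3LYP-D3(BJ)/def2-TZVP is the value at B3LYP-D3(BJ)/def2-SVP less 2.4 kcal/mol, allowing 0.5 kcal/mol, that span's farthest reach from its median; the margin tells how well the one level can stand in for the other in this class, not how accurate either is.

Worked on this step, -13.6 kcal/mol less 2.4 kcal/mol makes -16.0 kcal/mol; the value computed at B3LYP-D3(BJ)/def2-TZVP is -15.9 kcal/mol; the two values lie 0.1 kcal/mol apart, inside the margin; without the median shift the two values lie 2.3 kcal/mol apart.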